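`C[C@@H:3]1O[CH2:6]1.O[OH:1]`

The bonds to be made and broken, C3-H1, C6-O1, O1-H1 and C3-C6, stand in the labels of `C[C@@H:3]1O[CH2:6]1.O[OH:1]>>C[CH2:3]O[CH2:6][O:1]O`. In this step, as in every member of its class, a carbon-hydrogen bond forms, a carbon-oxygen bond forms, a carbon-carbon bond breaks and a hydrogen-oxygen bond breaks; the members are steps that start from two molecules, all from a public data set and recomputed here. For the class it counts which bonds change and which of them share an atom, nothing else in the molecules; no member has more than 10 non-hydrogen atoms. Propylene oxide, `C[C@H:3]1[CH2:6]O1`, is a three-membered ring of C3, C6 and one oxygen atom. C3 is a stereocentre as drawn and bears a methyl group and one hydrogen atom, while C6 is a methylene carbon. The partner is hydrogen peroxide, `O[OH:1]`: its O1 carries H1 and is joined to a second oxygen atom, which has a hydrogen atom of its own. The ring opens at C3-C6, which breaks, and not at either carbon-oxygen bond of the ring. Each labelled atom exchanges one bonding partner for another: C3 gives up C6 and takes H1, C6 gives up C3 and takes O1, and O1 gives up H1. At the saddle point C3, H1, O1 and C6 form a ring of four atoms. The product, `C[CH2:3]O[CH2:6][O:1]O`, is an open-chain ether with a hydroperoxy end: C3 now bears two hydrogen atoms and is a stereocentre no more, and C6 bears O1. Geometries from B3LYP-D3(BJ)/def2-SVP; on them electronic energies in the gas phase, barriers from the separated molecules. This step's barrier is 65.3 kcal/mol at B3LYP/def2-SVP and 62.4 kcal/mol at B3LYP-D3(BJ)/def2-SVP: it moves by -2.9 kcal/mol. For that change the class's median is -4.2 kcal/mol over 69 steps computed alike; eight of ten lie between -5.2 kcal/mol and -3.4 kcal/mol; this step lies over the upper end of that span. Take the barrier at B3LYP/def2-SVP of a next step computed alike and add the median of its class; the barrier at B3LYP-D3(BJ)/def2-SVP should lie within 1.0 kcal/mol of that: eight of ten or more of the counted steps lay inside. With nothing added this step's barriers at B3LYP/def2-SVP and at B3LYP-D3(BJ)/def2-SVP lie 2.9 kcal/mol apart; the sum with the median, 61.1 kcal/mol, is 1.3 kcal/mol off, outside the allowance. The 69 steps counted include this step.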